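`Clc1ccccc1C1([S@@H+:8][SiH2-:1])CC1`

Two neighbouring main-group atoms carry the whole of the chemistry in this case. S8 bears a formal positive charge and three bonds: one to Si1, one to a hydrogen, H8, and one to a carbon with no hydrogen on it. Si1 bears a formal negative charge and, besides its bond to S8, two hydrogens. The carbon on sulfur belongs to a cyclopropane, a three-membered ring, and the same carbon also holds a phenyl ring with a chlorine at the position next to the point of attachment. The step is drawn as `Clc1ccccc1C1([S@@H+:8][SiH2-:1])CC1>>Clc1ccccc1C1([S:8][SiH3:1])CC1`.

As drawn, from left to right, this step is a shift of a hydrogen from sulfur to silicon in the Lewis adduct of a silylene with a single thiol molecule, the second half of the insertion into the S-H bond, computed in the gas phase.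

Two bonds are at stake in the drawing: Si1-H8 forms and S8-H8 breaks. S8 and Si1 stay bonded to each other, and neither the cyclopropane nor the aryl ring has a bond that changes. In the product Si1 holds three hydrogens, S8 has two bonds, and both formal charges are gone. What the drawings leave open can be put as a short series of questions. How long are the two bonds to H8 at the transition state, and how far has each moved? Where does that point lie between the two ends of the path? How does charge divide between silicon and sulfur on the way there? How high is the barrier, and where does the step end?

The charges are IAO charges and the bond orders are of Wiberg's kind, in the IAO basis, at B3LYP-D3(BJ)/def2-SVP. The hydrogen starts on sulfur, with an S8-H8 distance of 1.36 Å at the reactant end of the path, and arrives on silicon, with an Si1-H8 distance of 1.49 Å at the product end of the path. The saddle point between these ends has Si1-H8 at 1.65 Å and S8-H8 at 1.63 Å at the transition state. Its bonds to the travelling hydrogen carry an Si1-H8 bond order of 0.54 and an S8-H8 bond order of 0.42. The link between the two heavy atoms, drawn single on both sides, stands at an Si1-S8 bond order of 0.73. How do the two bonds to H8 compare in progress? Si1-H8 and S8-H8 are about equally far along at the transition state, and the two forming and breaking bonds have made 58% of their change in bond order on average at the transition state. On the position of the saddle point, the transition state is central, and along the path the bonds change in one stage.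

Now the charges on the two heavy atoms. The starting structure has a charge of -0.08 e on Si1 at the reactant end of the path and a charge of 0.23 e on S8. The saddle point has a charge of 0.18 e on Si1 at the transition state and a charge of -0.02 e on S8.

That leaves the energies of the step. Energies are given in electronic energy with zero-point energy at B3LYP-D3(BJ)/def2-TZVP//B3LYP-D3(BJ)/def2-SVP in the gas phase and a barrier is counted from the minimum at the reactant end of the path, unless something else is named. The calculation places the saddle point at a 15.0 kcal/mol barrier in electronic energy with zero-point energy above the minimum at the reactant end of the path at B3LYP-D3(BJ)/def2-TZVP//B3LYP-D3(BJ)/def2-SVP in the gas phase. The path ends with a -43.0 kcal/mol reaction energy in electronic energy with zero-point energy between the minima at the two ends of the path at B3LYP-D3(BJ)/def2-TZVP//B3LYP-D3(BJ)/def2-SVP in the gas phase.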